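`C[C:2]1=C[CH:6]=[CH:9][C:5]1=O`

Start with the drawn structures. Both reactants are five-membered rings with a carbonyl group at C5 and two ring double bonds: `C[C:2]1=C[CH:6]=[CH:9][C:5]1=O` for the methyl member and `N[C:2]1=C[CH:6]=[CH:9][C:5]1=O` for the amino member. The one group that varies sits directly on C2, and C2 is an atom that takes part on both sides of the change. The C5-C2 bond breaks, and a new bond C2-C6 forms. What comes out is a three-membered ring that carries a ketene arm made of C9, C5 and the oxygen, as in `C[C:2]1=C[CH:6]1[CH:9]=[C:5]=O`. The reacting atoms C2, C6, C9 and C5 make up a ring of four atoms at the transition state.

From the structures alone, the forecaster reasoned that the varied group would act mainly on the starting ring. It reasoned that the nitrogen lone pair would be conjugated through the ring with the carbonyl group, and that this should stabilise the amino reactant. The forecaster thought that this conjugation would be cut off in the product, and that it would already be gone at the transition state. A methyl group was expected to give the reactant little of this kind, so it should have little to give up on the way. Any help from nitrogen at C2 during the reorganisation was expected to count for less than the stabilisation of the reactant. The forecaster concluded that the methyl member would have the lower barrier.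

For all energies that come now, the level is ωB97M-V/def2-TZVP//B3LYP-D3(BJ)/def2-SVP in the gas phase and the energies are given in electronic energy, unless something else is named; a barrier is counted from the minimum at the reactant end of the path. On the ranking of the two, the blind forecast that the methyl member would have the lower barrier does not hold: the barrier in electronic energy above the minimum at the reactant end of the path at ωB97M-V/def2-TZVP//B3LYP-D3(BJ)/def2-SVP in the gas phase for the amino member, 75.2 kcal/mol, is lower than that for the methyl member, 80.8 kcal/mol. Put as a difference, the barrier in electronic energy above the minimum at the reactant end of the path at ωB97M-V/def2-TZVP//B3LYP-D3(BJ)/def2-SVP in the gas phase of the amino member lies 5.6 kcal/mol below that of the methyl member. The blind forecast of 4.0 kcal/mol for the gap by which the methyl member would lie below the other, both barriers taken in electronic energy above the minimum at the reactant end of the path at ωB97M-V/def2-TZVP//B3LYP-D3(BJ)/def2-SVP in the gas phase, came out 9.6 kcal/mol too large.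

Now to the two transition states; bond orders are Wiberg bond orders in the IAO basis and charges are IAO charges, at B3LYP-D3(BJ)/def2-SVP. The group stands on C2. The bond to ask about at once is C5-C2, and the calculation finds that the share of its change in bond order that C5-C2 has made at the transition state of the amino member, 93%, is larger than that at the transition state of the methyl member, 72%. Within the amino member, at the transition state of the amino member, C2-C6 is less advanced than C5-C2. For the other bond at C2 and for C2 itself, the two members are about the same in the share of its change in bond order that C2-C6 has made and the charge on C2, all at the transition state. On the carbonyl carbon, the charge on C5 at the transition state of the amino member, 0.43 e, is more positive than that at the transition state of the methyl member, 0.39 e. At the other end of the new bond, the charge on C6 at the transition state of the amino member, -0.06 e, is more negative than that at the transition state of the methyl member, -0.02 e. As for the place on the path, the transition state is late in both members. At the end of the step, the reaction energy in electronic energy between the minima at the two ends of the path at ωB97M-V/def2-TZVP//B3LYP-D3(BJ)/def2-SVP in the gas phase for the amino member, 50.3 kcal/mol, is higher than that for the methyl member, 48.1 kcal/mol.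

Which feature of the C5-C2 bond goes with the barrier here?

In this pair the lower barrier in electronic energy above the minimum at the reactant end of the path at ωB97M-V/def2-TZVP//B3LYP-D3(BJ)/def2-SVP in the gas phase goes with the larger share of its change in bond order that C5-C2 has made at the transition state.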